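Which bonds have to be made and broken, named by their atoms, in `CC(C)c1ccc(-[c:2]2[n:3][s:5][c:7](=O)[o:4]2)s1>>CC(C)c1ccc([C:2]#[N+:3][S-:5])s1.O=[C:7]=[O:4]`? As drawn, from left to right, this step is a loss of carbon dioxide from a 1,3,4-oxathiazol-2-one to a nitrile sulfide.

Two bonds break, C2-O4 and S5-C7. No bond forms between atoms that stand apart in the reactant.

What is the starting molecule? Its central ring, in `CC(C)c1ccc(-[c:2]2[n:3][s:5][c:7](=O)[o:4]2)s1`, has five members: two carbons, one nitrogen, one sulfur and one oxygen. C2 is bonded to N3 and O4, S5 to N3 and C7, and C7 to O4, with a carbonyl oxygen as its third partner.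

What sits at C2? A thiophene ring, bonded through one of the two carbons beside its sulfur. The other such carbon bears an isopropyl group.

What stands on the product side? Two separate molecules. One is carbon dioxide, `O=[C:7]=[O:4]`, made up of C7, O4 and the carbonyl oxygen; here C7-O4 rises to a double bond. The other is the nitrile sulfide `CC(C)c1ccc([C:2]#[N+:3][S-:5])s1`, in which C2-N3 is drawn as a triple bond. N3 carries a formal positive charge, and S5, bonded to N3 alone, a formal negative charge.

All energies are electronic energies in the gas phase; each reaction energy is taken between the separate, relaxed molecules of the two sides; the geometries come from B3LYP-D3(BJ)/def2-SVP and stay the same at both levels.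

For this step the calculation gives a reaction energy of 8.5 kcal/mol at B3LYP/def2-SVP and of 13.3 kcal/mol at B3LYP-D3(BJ)/def2-SVP; that is a shift of +4.8 kcal/mol.

In this class, with 261 steps counted, shifts run from +4.5 kcal/mol to +5.3 kcal/mol in eight cases of ten, with a median of +4.8 kcal/mol; among those counted, this step lies inside that span.

As to a further step of the class, the class's rule gives its reaction energy at B3LYP-D3(BJ)/def2-SVP as the one at B3LYP/def2-SVP plus 4.8 kcal/mol, with a margin of 0.5 kcal/mol, as far as that span reaches from the median; that margin is on the change of level alone.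

Worked on this step, 8.5 kcal/mol plus 4.8 kcal/mol makes 13.3 kcal/mol: the value at B3LYP-D3(BJ)/def2-SVP, to the tenth.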